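For this reaction, `[NH+:1]1([C@](OCC(F)(F)F)([C@@H](NS(c2ccccc2)(=O)=O)CNC(c2ccc(N3CCNCC3)cc2)=O)[O-:6])CCCC1.c1ccc[c:3](=[O:8])[nH:10]1>>c1cc(C(NC[C@H](NS(=O)(=O)c2ccccc2)[C@@](OCC(F)(F)F)([N:1]2CCCC2)[OH:6])=O)ccc1N1CCNCC1.[n:10]1cccc[c:3]1[OH:8]`, how high does the barrier lie, and how long are the bonds to the two moving protons at the saddle point?

The forecaster reasoned at once that a species with both charges on one carbon would be very unstable. It reasoned that the alkoxide at O6 should be a strong base and the ammonium at N1 a fairly strong acid. The forecaster concluded that neutralising both charges should release a great deal of energy. The forecaster expected a strongly downhill step with an early transition state, even after the cost of the hydroxypyridine tautomer.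

The drawing shows a proton relay by way of 2-pyridone which converts a zwitterionic tetrahedral adduct into the neutral one.

Look at the drawing with me. The substrate carries O6, with a negative formal charge, and N1, with a positive one, on the same carbon. H1 is bonded to N1. In the pyridone, H10 is bonded to N10 and O8 is double-bonded to C3. O6-H10 and H1-O8 form, N1-H1 and N10-H10 break, and O8-C3 drops to a single bond.

How might the two protons share the work? The forecaster expected H10 to move onto O6 first, almost without resistance. That should leave a pyridonate-like ring paired with the ammonium. The transition state should then mainly involve H1 moving from N1 to O8. The forecaster reasoned that a proton would stay closer to its donor in a transfer that releases energy. It expected N1-H1 to be the shorter of the two bonds to H1, and it expected H1-O8 to be the longer. The forecaster judged that the entropy change would be small for partners tightly held together. Loss of zero-point energy in the moving protons should bring the free energy barrier down further.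

Now let us turn to the calculation.

A neural network potential named OrbMol v2 yielded both energies and geometries. Numbers mean gas-phase free energy (298 K and 1 atm, low modes after Grimme), counted from the minimum at the start of the path; in that minimum the molecules form a single complex.

For this step the computation finds a 3.5 kcal/mol barrier. The blind guess of 3.0 kcal/mol for the barrier came out 0.5 kcal/mol too low. Next comes a reaction energy of 1.1 kcal/mol between the two end minima, the products staying together as one complex. At this level, and between these minima, the guess of a strongly downhill step did not hold. Only one starting conformer and arrangement of the partners was followed.

Now the two protons, each in turn. The Wiberg bond orders stem from GFN2-xTB. Take H10. The reactant has N10-H10 measuring 1.04 Å at the start of the path. The computed saddle point has N10-H10 measuring 1.19 Å at the transition state and O6-H10 measuring 1.30 Å at the saddle point. In the product the computed structure has an O6-H10 distance of 1.00 Å at the product end of the path.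

Back at the transition state, H10 carries a bond order of 0.54 for N10-H10 at the saddle point and a bond order of 0.34 for O6-H10. The ring of the pyridone shows a bond order of 1.27 for O8-C3. Around H1 the same structure has a bond order of 0.31 for N1-H1 and a bond order of 0.55 for H1-O8. The guess that H10 would move first did not hold, as H1 is further along at the saddle point.

Now the lengths around H1. In the reactant H1 is bonded to N1, with N1-H1 at 1.05 Å at the path's reactant end. The saddle point has N1-H1 at 1.39 Å in the transition structure. The guess of 1.18 Å for N1-H1 was 0.21 Å too short. The product has H1-O8 measuring 1.00 Å at the product end. At the transition state that bond shows H1-O8 measuring 1.13 Å in the transition state. The guess of 1.35 Å for H1-O8 proved 0.22 Å too long. The potential stands in for ωB97M-V in def2-TZVPD. One shift fitted to DFT on steps of this kind lowered the energy of the saddle point by three tenths of a kcal/mol. Not drawn is a hydrogen bond at the start, from a hydrogen on nitrogen of the substrate to O6.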